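`COCc1ccc([C:7]#[N+:8][S-:5])cc1.Cl[C:6]#[CH:9]`

In the first molecule the aryl ring, with its methoxymethyl group in the para position, sits on C7, and C7 is triply bonded to N8. N8 carries a formal positive charge, and S5, at the end of the chain, carries a formal negative one. In the second molecule chlorine sits on C6 and hydrogen on C9, the two carbons of the triple bond. The reaction as drawn is `COCc1ccc([C:7]#[N+:8][S-:5])cc1.Cl[C:6]#[CH:9]>>COCc1ccc(-[c:7]2[n:8][s:5][c:6](Cl)[cH:9]2)cc1`.

As drawn, from left to right, this step is a 1,3-dipolar cycloaddition of a nitrile sulfide to an alkyne. Two bonds form, C7-C9 and S5-C6. The product carries a five-membered ring.

What should this pair have to climb, and what should it release? The forecaster reasoned that a soft, reactive dipole should add readily to a small alkyne. The forecaster expected the step to release energy on three counts: two pi bonds would be traded for two sigma bonds, the high-energy dipole would be consumed, and an aromatic ring would be created.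

How high is the barrier, then? Energies are given in electronic energy at ωB97M-V/def2-TZVP//B3LYP-D3(BJ)/def2-SVP in the gas phase, unless something else is named, and a barrier is counted from the separated molecules. The calculation finds a barrier in electronic energy above the separated molecules at ωB97M-V/def2-TZVP//B3LYP-D3(BJ)/def2-SVP in the gas phase that comes to 12.3 kcal/mol. The blind forecast of 11.0 kcal/mol for the barrier in electronic energy above the separated molecules at ωB97M-V/def2-TZVP//B3LYP-D3(BJ)/def2-SVP in the gas phase lies 1.3 kcal/mol under the calculated value and counts as a hit.

What does each kind of energy make of that saddle point? With zero-point energy the step shows a barrier in electronic energy with zero-point energy above the separated molecules at ωB97M-V/def2-TZVP//B3LYP-D3(BJ)/def2-SVP in the gas phase that comes to 12.6 kcal/mol. Enthalpy comes next, with a barrier in enthalpy above the separated molecules at ωB97M-V/def2-TZVP//B3LYP-D3(BJ)/def2-SVP in the gas phase that comes to 12.3 kcal/mol. The free energy of activation is the difference in Gibbs free energy between the saddle point and the starting point, the quantity that governs the rate of a step. The harmonic treatment shows a barrier in free energy (harmonic, 1 atm) above the separated molecules at ωB97M-V/def2-TZVP//B3LYP-D3(BJ)/def2-SVP in the gas phase that comes to 23.2 kcal/mol. The treatment of low modes then enters, with a barrier in free energy (low modes after Grimme, 1 atm) above the separated molecules at ωB97M-V/def2-TZVP//B3LYP-D3(BJ)/def2-SVP in the gas phase that comes to 23.9 kcal/mol. The standard state comes last among the choices, and the harmonic treatment now brings a barrier in free energy (harmonic, 1 M) above the separated molecules at ωB97M-V/def2-TZVP//B3LYP-D3(BJ)/def2-SVP in the gas phase that comes to 21.3 kcal/mol. The low-mode treatment on that standard state brings a barrier in free energy (low modes after Grimme, 1 M) above the separated molecules at ωB97M-V/def2-TZVP//B3LYP-D3(BJ)/def2-SVP in the gas phase that comes to 22.0 kcal/mol.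

From where is the climb counted? All of these start from the separated molecules. The complex of the two partners offers a second zero, and from it the calculation has a barrier in electronic energy above the complex of the two partners at ωB97M-V/def2-TZVP//B3LYP-D3(BJ)/def2-SVP in the gas phase that comes to 16.3 kcal/mol. Counted from the complex of the two partners the barrier in electronic energy at B3LYP-D3(BJ)/def2-SVP in the gas phase is 5.3 kcal/mol higher than counted from the separated molecules. One caution: in a basis of this size each partner borrows the other's basis functions once the two are close, which lowers the complex and the transition state by a few kcal/mol against the separated molecules (basis-set superposition).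

Where does the step lead? The path ends with a reaction energy of -86.3 kcal/mol in electronic energy between the minima at the two ends of the path at ωB97M-V/def2-TZVP//B3LYP-D3(BJ)/def2-SVP in the gas phase. The same two minima show a reaction energy of -78.4 kcal/mol in electronic energy between the minima at the two ends of the path at B3LYP-D3(BJ)/def2-SVP in the gas phase. The separated sides show a reaction energy of -90.3 kcal/mol in electronic energy between the separate, relaxed molecules of the two sides at ωB97M-V/def2-TZVP//B3LYP-D3(BJ)/def2-SVP in the gas phase. The blind forecast of -70.0 kcal/mol for the reaction energy in electronic energy between the separate, relaxed molecules of the two sides at ωB97M-V/def2-TZVP//B3LYP-D3(BJ)/def2-SVP in the gas phase lies 20.3 kcal/mol over the calculated value.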